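`C[C@@]1(O)C[N:3]2[C@H]1[CH2:4]2`

Take the two bonds in play, N3-H4 to be made and C4-H4 to be broken, in `C[C@@]1(O)C[N:3]2[C@H]1[CH2:4]2>>C[C@@]1(O)C[NH+:3]2[C@H]1[CH-:4]2`. The steps classed with this one are steps that start from one molecule, taken from two public data sets and computed anew; they share one pattern of bonds with it: a hydrogen-nitrogen bond forms and a carbon-hydrogen bond breaks. Of a structure only the changing bonds, and which of them have an atom in common, decide on membership; 9 non-hydrogen atoms is the largest member's size. What is the reactant? It is a neutral bicyclic amine with seven non-hydrogen atoms, in which a three-membered ring and a four-membered ring share one bond. That shared bond joins N3 to a ring-fusion methine carbon. The three-membered ring holds N3, that methine carbon and C4. The four-membered ring holds N3, the same methine carbon, a ring methylene carbon and a quaternary carbon that bears a methyl group and a hydroxy group. Where do the reacting atoms sit? N3 is the bridgehead nitrogen: you can see it joined to three carbons, and it bears no hydrogen. C4 is a methylene carbon, bonded to N3 and to the methine carbon, and H4 is one of its two hydrogens. N3 and C4 are direct neighbours in the three-membered ring. And the product? Its new bond is N3-H4. N3 now bears that hydrogen and a formal positive charge, while C4 bears one hydrogen and a formal negative charge. Geometries from B3LYP-D3(BJ)/def2-SVP; on them electronic energies in the gas phase, barriers from the minimum at the reactant end of the path. The barrier of this step: 67.2 kcal/mol at M06-2X/def2-TZVP; 65.5 kcal/mol at ωB97M-V/def2-TZVP; the move, -1.7 kcal/mol. The 223 steps of its class computed alike show -1.2 kcal/mol in the median for that change, eight of ten between -2.5 kcal/mol and 0.0 kcal/mol: this step lies inside that span. A median move of -1.2 kcal/mol is less than the scatter around it: the allowance counts for more than the median; what carries over to a next step computed alike is the barrier at M06-2X/def2-TZVP plus the class's median, with an allowance of 1.3 kcal/mol, as an estimate of the barrier at ωB97M-V/def2-TZVP: of the steps counted, eight of ten or more bear that out. For this step the sum of 67.2 kcal/mol and the median is 66.0 kcal/mol; the barrier at ωB97M-V/def2-TZVP is 65.5 kcal/mol, 0.5 kcal/mol away, within the allowance; without the median the distance is 1.7 kcal/mol. This step is one of the 223 steps counted.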